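How much does the barrier of this one step differ when I take another level of theory?

Two bonds have to be made in `CO[c:7]1[cH:4][cH:9]o[cH:1]1.C/[N:6]=[CH:3]/c1cccnc1>>CO[C:7]1=[CH:4][C@H:9]2O[C@@H:1]1[C@H:3](c1cccnc1)[N:6]2C`: C1-C3 and C9-N6. No bond is lost outright in the drawing. From left to right, C1-C7 drops to a single bond, C4-C9 drops to a single bond and C3-N6 drops to a single bond, while C7-C4 rises to a double bond.

Now look at where these atoms stand. C1 and C9 are the two ring carbons next to the oxygen of `CO[c:7]1[cH:4][cH:9]o[cH:1]1`, and C7, which carries the methoxy group, is bonded to C1. C3 and N6 are the two ends of the double bond in `C/[N:6]=[CH:3]/c1cccnc1`; C3 carries the pyridine ring and N6 the methyl group. The new bonds join these two pairs of atoms, so a new ring of six atoms closes in `COC1=C[C@H]2O[C@@H]1[C@H](c1cccnc1)N2C`, with the oxygen as a bridge across it.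

As drawn, from left to right, this step is a hetero-Diels-Alder reaction of a diene with a heterodienophile.

The saddle point between the two sides is an exo one, and there the reacting atoms form a ring of six atoms. The saddle point and the minima on both sides were optimised at B3LYP-D3(BJ)/def2-SVP, and every other level here is a single point on those geometries. So your question comes in three parts. Which way does each change of level shift the barrier? By how much? And what is the barrier at each level?

The setting, unless another is named: electronic energy, B3LYP-D3(BJ)/def2-SVP, the gas phase, with a barrier measured from the separated molecules.

Take the shifts ahead of the barriers themselves. The next level keeps the functional and changes the basis set: set against B3LYP-D3(BJ)/def2-SVP, B3LYP-D3(BJ)/def2-TZVP//B3LYP-D3(BJ)/def2-SVP raises the barrier, counted from the separated molecules, by 4.3 kcal/mol; both barriers are in electronic energy in the gas phase. Now take a level with another functional and another basis set: set against B3LYP-D3(BJ)/def2-SVP, M06-2X/6-31G(d)//B3LYP-D3(BJ)/def2-SVP moves the barrier, counted from the separated molecules, by 0.8 kcal/mol: the two values count as about the same; both barriers are in electronic energy in the gas phase. The last level has a third functional, with the basis set of the level we began this list with: set against B3LYP-D3(BJ)/def2-SVP, ωB97M-V/def2-TZVP//B3LYP-D3(BJ)/def2-SVP raises the barrier, counted from the separated molecules, by 2.2 kcal/mol; both barriers are in electronic energy in the gas phase.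

With the shifts in hand, we can turn to the barriers, in the same order of levels. Keeping the structures of the saddle point and of the minima on both sides as B3LYP-D3(BJ)/def2-SVP gave them, the barrier in electronic energy above the separated molecules in the gas phase is 23.1 kcal/mol at B3LYP-D3(BJ)/def2-SVP, 27.4 kcal/mol at B3LYP-D3(BJ)/def2-TZVP, 22.3 kcal/mol at M06-2X/6-31G(d) and 25.3 kcal/mol at ωB97M-V/def2-TZVP.

What about the energy of the product against that of the two starting molecules? Let us go through the levels in the same order. The geometry's own level assigns the step a -1.7 kcal/mol reaction energy at B3LYP-D3(BJ)/def2-SVP in the gas phase, in electronic energy, between the separate, relaxed molecules of the two sides. Next in line stands a 3.6 kcal/mol reaction energy at B3LYP-D3(BJ)/def2-TZVP//B3LYP-D3(BJ)/def2-SVP in the gas phase, in electronic energy, between the separate, relaxed molecules of the two sides. The remaining two levels give a -7.4 kcal/mol reaction energy at M06-2X/6-31G(d)//B3LYP-D3(BJ)/def2-SVP in the gas phase, in electronic energy, between the separate, relaxed molecules of the two sides and a -6.2 kcal/mol reaction energy at ωB97M-V/def2-TZVP//B3LYP-D3(BJ)/def2-SVP in the gas phase, in electronic energy, between the separate, relaxed molecules of the two sides.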